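The problem as it is set. Take the step `[H]/N=[C:2]1/[CH:6](N)[CH:7]1C>>[H]/N=[CH:2]\[C:6](N)=[CH:7]/C`. How high is the barrier, and what is the reaction energy? The convention for the answer: energies are given in electronic energy at B3LYP-D3/TZVP in the gas phase, unless something else is named, and a barrier is counted from the reactant as the data set optimised it on its own. The RGD1 data set gives the energies, at B3LYP-D3/TZVP; ours, on the set's geometries, are the bond orders and charges, at B3LYP-D3(BJ)/def2-SVP; the set assigned the saddle point to this reaction with a trained classifier, and it reports no path followed from it at a DFT level. The data set lists this step in the opposite direction: the side told here as the reactant is the one that it lists as the product, and the barrier told here is counted from the data set's own energies of the saddle point and of that side.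

I read the reactant. It is `[H]/N=[C:2]1\[CH:7](C)[CH:6]1N`, a ring of three carbons: C2, C6 and C7. C2 carries the exocyclic imine nitrogen. C6 carries the amino group and H6. C7 carries the methyl group and one hydrogen. That is the whole skeleton.

I read the product, `[H]/N=[CH:2]\[C:6](N)=[CH:7]/C`. It is an open chain. C2 is bonded to the imine nitrogen, to C6 and to the former H6. C6 and C7 share a double bond, and the amino group sits on C6 as it did in the reactant.

I set the two pictures side by side and list the changes. C2-C7 breaks, which opens the ring. C6-H6 breaks. C2-H6 forms. C6-C7 rises to a double bond. The hydrogen changes its partner from one carbon to the neighbouring carbon. The reacting atoms C2, C6, C7 and H6 form a ring of four atoms at the saddle point. I commit to that: ring opening and hydrogen shift in a single saddle point.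

What would I guess from the structures alone? The forecaster reasoned that opening the small ring and building a conjugated chain should give a large driving force. It reasoned that the amino lone pair would stabilise electron deficiency at C6 as the ring bond lengthens, and that the methyl group would help a little at C7. The forecaster thought that the imine at C2 could take up electron density as H6 arrives. It expected these groups to bring the barrier down, while the combined motion should remain demanding in itself. For the geometry, the forecaster pictured a ring bond that would be substantially broken. The hydrogen was expected to sit roughly equally between its two carbons.

Now the geometry at the saddle point. The calculation gives 1.63 Å for C6-H6 and 1.60 Å for C2-C7 and 1.23 Å for C2-H6 at the transition state. The hydrogen sits closer to C2 than to C6, less equally between them than the forecaster expected. On the ring bond: the forecast of 2.15 Å for C2-C7 was 0.55 Å too long. On the new bond to hydrogen: the forecast of 1.45 Å for C2-H6 was 0.22 Å too long.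

How far has each bond changed? I need a measure, and here bond orders are Wiberg bond orders in the IAO basis and charges are IAO charges, at B3LYP-D3(BJ)/def2-SVP on the data set's geometries. For the old bond to hydrogen the calculation gives a bond order of 0.23 for C6-H6 at the transition state, and for the new one a bond order of 0.57 for C2-H6. For the ring bond I find a bond order of 0.81 for C2-C7, and beside it a bond order of 1.02 for C6-C7. As shares of the change: C6-H6 has made 75% of its change in bond order, and C2-H6 has made 62% of its change in bond order. For the ring bond, C2-C7 has made 17% of its change in bond order. Setting the ring bond against each bond to hydrogen: at the transition state, C2-C7 is less advanced than C6-H6, and at the transition state, C2-H6 is further along than C2-C7. Over the three, on average the three forming and breaking bonds stand at 51% of their change in bond order at the transition state, and this is a central transition state.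

Where does the charge sit? The calculation puts 0.12 e on H6 at the transition state, with 0.11 e on C6 and -0.14 e on C7.

Now the height. The calculation gives a 59.4 kcal/mol barrier in electronic energy at B3LYP-D3/TZVP in the gas phase (above the reactant as the data set optimised it on its own). On the barrier: the blind forecast of 38.0 kcal/mol for the barrier in electronic energy at B3LYP-D3/TZVP in the gas phase (above the reactant as the data set optimised it on its own) was 21.4 kcal/mol too low.

Then the two sides against each other. The calculation gives a reaction energy of -27.2 kcal/mol in electronic energy at B3LYP-D3/TZVP in the gas phase (between the molecules of the two sides, each as the data set optimised it on its own). For the way back it gives a reverse barrier in electronic energy at B3LYP-D3/TZVP in the gas phase (above the product as the data set optimised it on its own) that comes to 86.7 kcal/mol.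

The answer: a barrier of 59.4 kcal/mol in electronic energy at B3LYP-D3/TZVP in the gas phase (above the reactant as the data set optimised it on its own); a reaction energy of -27.2 kcal/mol in electronic energy at B3LYP-D3/TZVP in the gas phase (between the molecules of the two sides, each as the data set optimised it on its own).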